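Which bonds change, and between which atoms, in the step `O=[C:8]=[CH:1]F.CC[CH:5]=[O:9]>>CC[C@@H:5]1[C@@H:1](F)[C:8](=O)[O:9]1`, read from left to right?

In `O=[C:8]=[CH:1]F`, C1 carries a fluorine and a hydrogen and is doubly bonded to C8, and C8 carries a doubly bonded oxygen on its other side. In `CC[CH:5]=[O:9]`, C5 carries a hydrogen and an ethyl group and is doubly bonded to O9. The labelled atoms are therefore two adjacent carbons from one molecule and the carbon and oxygen of a carbonyl group from the other.

The step drawn here, read from left to right, is a [2+2] cycloaddition of a ketene with a carbonyl compound to a beta-lactone.

Two bonds form, and each joins one molecule to the other. C1-C5 links the fluorine-bearing carbon of the ketene to the carbonyl carbon of the aldehyde. C8-O9 links the central carbon of the ketene to the aldehyde oxygen. Two further bonds change in order: C1-C8 drops to a single bond, and C5-O9 drops to a single bond. The unlabelled oxygen on C8 stays doubly bonded to it, and the ethyl chain stays on C5 as drawn.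

What is new in `CC[C@@H:5]1[C@@H:1](F)[C:8](=O)[O:9]1` is a four-membered ring that runs from C1 to C5, on to O9, on to C8 and back to C1. C1 now bears its fluorine and hydrogen and two ring carbons. C5 bears its ethyl group and hydrogen, with ring bonds to C1 and O9. C8 is a ring carbonyl carbon bonded to C1 and O9, and O9 bridges C5 and C8. The product is drawn with a defined configuration at both C1 and C5.

In this class two molecules meet at the saddle point; level, geometries and harmonic frequencies: B3LYP-D3(BJ)/def2-SVP, gas phase; both barriers count from the separated molecules.

Vibrations keep half a quantum each even at absolute zero: the zero-point energy; its change on the way to the saddle point goes into the barrier.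

8.3 kcal/mol in electronic energy, 10.1 kcal/mol with zero-point energy: a correction of +1.8 kcal/mol.

380 reactions counted for the class: a median correction of +1.6 kcal/mol, four in five between +1.2 kcal/mol and +1.9 kcal/mol.

Among these reactions a correction of +1.6 kcal/mol brought the electronic barrier to the one with zero-point energy, within a margin of 0.4 kcal/mol, in at least four cases in five.

Here: 9.9 kcal/mol by the sum, 10.1 kcal/mol by the calculation: 0.2 kcal/mol apart, inside the margin.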